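Bonds to sort out, reading `C=[C:3]1[O:5][C:9](=O)[C@@:8]1(C)C(OC)OC>>C=[C:3]=[O:5].COC(OC)[C:8](C)=[C:9]=O`: C8-C3 and C9-O5 break, and no bond joins two atoms that start apart. The step drawn here, read from left to right, is a [2+2] cycloreversion of a 4-alkylidene beta-lactone to two ketenes. The reactant is one molecule built on a four-membered ring of three carbons and one oxygen. Going round that ring, C3 is bonded to O5, O5 to C9, C9 to C8, and C8 back to C3. C3 carries an exocyclic methylene through a double bond. C9 is the lactone carbonyl carbon, with its own exocyclic oxygen. C8 bears a methyl group and a dimethoxymethyl group, the latter being a carbon with two methoxy groups and one hydrogen, and C8 is drawn with a defined configuration. The product side has two separate molecules. One is the unsubstituted ketene, in which C3 stands between the methylene carbon and O5, and O5-C3 rises to a double bond. The other is the ketene that holds the methyl and dimethoxymethyl groups on C8. In it, C8-C9 rises to a double bond, C9 ends in its carbonyl oxygen, and C8 is no stereocentre as drawn. Reaction energies are differences between the separate, relaxed molecules of the two sides; the comparison is of electronic energies in the gas phase; one set of geometries, optimised at B3LYP-D3(BJ)/def2-SVP, serves both levels. The reaction energy of this step is 28.2 kcal/mol at M06-2X/def2-TZVP, 30.4 kcal/mol at ωB97M-V/def2-TZVP; the shift is +2.2 kcal/mol. Over 54 counted steps of this class, the shift has its median at +1.3 kcal/mol; +0.9 kcal/mol to +2.4 kcal/mol holds eight of ten; this step is among those counted and lies inside that span. Given a further step of the class, add 1.3 kcal/mol to the value at M06-2X/def2-TZVP, and the result estimates that step's reaction energy at ωB97M-V/def2-TZVP; 1.1 kcal/mol is the margin (how far that span reaches from its median); the margin is on the shift between the two levels alone, not on how accurate either level is. Applied to this step, the rule turns 28.2 kcal/mol into 29.5 kcal/mol (plus 1.3 kcal/mol); the value computed at ωB97M-V/def2-TZVP is 30.4 kcal/mol, 0.9 kcal/mol away, inside the margin.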